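`O=[C:5]1[CH2:4][C@:9](c2ccccc2)(C2CCC2)[O:1]1`

Bonds that change, by label: C4-C5, C9-O1, C4-C9 and O1-C5, all in this reaction: `O=[C:5]1[CH2:4][C@:9](c2ccccc2)(C2CCC2)[O:1]1>>O=[C:5]=[O:1].c1ccc([C:9](C2CCC2)=[CH2:4])cc1`. The step drawn here, read from left to right, is a loss of carbon dioxide from a beta-lactone ([2+2] cycloreversion to an alkene).

The reactant is a single molecule built on a four-membered ring of C5, C4, C9 and O1. C5 is the carbonyl carbon: it carries a doubly bonded oxygen outside the ring, an atom with no label, and it is singly bonded to O1 and C4. O1 is the ring oxygen, so C5 and O1 make up an ester linkage, and C9 closes that linkage back into the ring. C4 is a methylene carbon with two hydrogens, and it links C5 to C9. C9 carries no hydrogen: its four single bonds go to O1, C4, a phenyl group and a cyclobutyl group, and the drawing gives it a defined configuration. C5 and C9 share no bond, and neither do O1 and C4.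

Two bonds break, C4-C5 and C9-O1, and these two have no atom in common. The other two ring bonds each change order: C4-C9 rises to a double bond, and O1-C5 rises to a double bond. No hydrogen changes its atom: C4 keeps both of its own. The phenyl and cyclobutyl groups are drawn intact on both sides, and the bond from C5 to the unlabelled oxygen is a double bond on both sides.

The one molecule splits into two. In carbon dioxide, C5 now bears two double bonds to oxygen and nothing else. In the alkene, C4 is a methylene end, and C9 bears the phenyl and cyclobutyl groups and is no longer a stereocentre.

Counted from the reactant at its lowest located minimum; in this class one molecule passes through the saddle point; all at B3LYP-D3(BJ)/def2-SVP, geometries and harmonic frequencies too, as an ideal gas at 298.15 K and 1 atm. The Gibbs free energy of activation is the electronic barrier plus the changes in zero-point energy and thermal enthalpy, plus the entropy term, which is minus the temperature times the change in entropy. The barrier goes from 32.0 kcal/mol in electronic energy to 29.3 kcal/mol in free energy: by -2.7 kcal/mol. One molecule keeps its translation and nearly all its rotation: the entropy term alone comes to -1.0 kcal/mol. 170 reactions counted for the class: a median correction of -2.9 kcal/mol, four in five between -3.4 kcal/mol and -2.3 kcal/mol; here it lies inside that range. For a further reaction of the class: its electronic barrier less 2.9 kcal/mol, margin 0.6 kcal/mol: enough in at least four of five counted reactions. Here: 32.0 kcal/mol less 2.9 kcal/mol leaves 29.1 kcal/mol, against 29.3 kcal/mol computed: 0.2 kcal/mol apart, inside the margin.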